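What does it cost this radical to close a ring onto its own side chain? The step as drawn is `O=C1c2ccccc2C(=O)c2c1oc1c2c2ccccc2c(OC[CH:4]=[CH2:6])[c:9]1>>O=C1c2ccccc2C(=O)c2c1oc1c2c2ccccc2c2[c:9]1[CH2:6][CH:4]CO2`. The change drawn is an attack of an aryl radical on an allyl group that closes a six-membered ring.

A sceptic begins with what the structures demand, and leaves the numbers aside for now. In the reactant C9 is a ring carbon with an open valence and no hydrogen. One of its ring neighbours carries an oxygen atom. That oxygen is joined through a methylene group to C4, which is double-bonded to the terminal carbon C6. One bond forms, C6-C9, and none of the drawn bonds breaks. C6-C4 becomes single, and in the product the open valence sits on C4.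

Two questions can be put to the geometry. How close do C9 and C6 stand at the transition state? And how much of the change in C6-C4 shows there?

The transition state has C6-C9 of length 2.31 Å in the transition structure, and in the product the computation gives C6-C9 of length 1.51 Å at the path's end. For the other bond, the reactant has C6-C4 measuring 1.32 Å at the start of the path. The transition state shows C6-C4 of length 1.34 Å in the transition structure, and the product shows a C6-C4 length of 1.48 Å in the path's last minimum.

Only now can the energy be asked for: how high does the transition state stand, and where does the step end? Numbers mean gas-phase free energy (1 atm, 298 K, low modes after Grimme), counted from the minimum on the reactant side. OrbMol v2 (a neural network potential) gave energies and geometries. The ring closure faces a barrier of 7.2 kcal/mol. For the step as a whole there is a reaction energy that comes to -38.9 kcal/mol from start to end of the path. The barrier comes from a single starting conformer. The potential stands in for ωB97M-V/def2-TZVPD.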